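`O=c1o[cH:5][c:9](C(F)(F)F)[cH:6][cH:7]1.O=[N+]([O-])c1ccc([C:3]#[CH:1])cc1`

Two bonds have to be made: C7-C1 and C5-C3. None has to break outright. I write the reaction down and trace the atoms: `O=c1o[cH:5][c:9](C(F)(F)F)[cH:6][cH:7]1.O=[N+]([O-])c1ccc([C:3]#[CH:1])cc1>>O=C1O[C@H:5]2[C:9](C(F)(F)F)=[CH:6][C@@H:7]1[CH:1]=[C:3]2c1ccc([N+](=O)[O-])cc1`.

I take the ring partner atom by atom. C7 is bonded to the carbonyl carbon. C5 is bonded to the ring oxygen and carries one hydrogen. C9 stands next to C5 and carries the trifluoromethyl group. C6 links C9 to C7. Now the alkyne. C3 carries the nitrophenyl ring. C1 is the terminal carbon, with its hydrogen. So C1 goes onto C7 and C3 goes onto C5, and a new ring closes through C5, C9, C6, C7, C1 and C3. The carbonyl carbon and the ring oxygen stay bonded to each other, and they now bridge C7 and C5.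

As drawn, from left to right, this step is a Diels-Alder reaction of a 2-pyrone with an alkyne.

The drawing also tells me what the other bonds do. C1-C3 goes from triple to double. C7-C6 drops to a single bond. C9-C5 drops to a single bond. C6-C9 rises to a double bond. That settles the atoms. What remains open needs energies and bond orders, and I fix their meaning now. Barriers are counted from the complex of the two partners; unless something else is named they are given in electronic energy, in the gas phase, at B3LYP-D3(BJ)/def2-SVP. The bond orders are of Wiberg's kind, in the IAO basis.

I go to the top of the climb and keep my eye on C7 and C5. Where does the transition state lie? The transition state comes at 42% of the stretch of the path in which the bonds change. I look at C7-C1 and C5-C3 there. In the calculation, at 42% of the stretch of the path in which the bonds change the electronic energy at B3LYP-D3(BJ)/def2-SVP in the gas phase is 28.0 kcal/mol above the complex of the two partners, with C7-C1 at 2.09 Å (bond order 0.41), C5-C3 at 2.31 Å (0.28).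

How high is the barrier? The calculation returns a barrier of 28.0 kcal/mol in electronic energy above the complex of the two partners at B3LYP-D3(BJ)/def2-SVP in the gas phase. Right beside it stands a barrier of 30.3 kcal/mol in electronic energy above the complex of the two partners at ωB97M-V/def2-TZVP//B3LYP-D3(BJ)/def2-SVP in the gas phase. How far have the bond changes come at this saddle point? Judged by how far the bond changes have come at the transition state, 36% on average (under 40% early, over 60% late), the transition state is early; the per cent of the stretch says where it lies on the way, which is another measure. Along the path the bonds change in one stage.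

I stay with C7-C1 and C5-C3 on the way down. At 98% of the stretch of the path in which the bonds change the electronic energy at B3LYP-D3(BJ)/def2-SVP in the gas phase is 12.4 kcal/mol below the complex of the two partners, with C7-C1 at 1.59 Å (bond order 0.94), C5-C3 at 1.62 Å (0.91). The point at 98% of that stretch is not the path's end: its energy stands 15.5 kcal/mol above the minimum at the product end of the path. The calculation finds a reaction energy of -27.9 kcal/mol in electronic energy between the minima at the two ends of the path at B3LYP-D3(BJ)/def2-SVP in the gas phase.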